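The two molecules are a cyclopentadiene that bears a methyl ester group on one of its ring double bonds and an aldehyde that bears a trifluoromethyl group: `COC(=O)[C:6]1=[CH:4]C[CH:8]=[CH:3]1.FC(F)(F)[CH:9]=[O:5]>>COC(=O)[C:6]1=[CH:3][C@H:8]2C[C@@H:4]1[C@@H:9](C(F)(F)F)[O:5]2`. As drawn, the aldehyde adds across the ends of the ring's two double bonds and gives a bicyclic ether with an oxygen bridge; C4-C9 forms and C8-O5 forms. In the calculation, at the reactant end of the path the two partners lie side by side in one complex.

Reactant end of the path, transition state, product end: in that order, the Wiberg orders (IAO basis, at B3LYP-D3(BJ)/def2-SVP) of the bonds that change: C4-C9 0.02, 0.49, 0.95; C8-O5 0.01, 0.28, 0.90; C6-C3 1.11, 1.38, 1.79; C4-C6 1.69, 1.31, 1.00; C3-C8 1.81, 1.45, 1.01; C9-O5 1.95, 1.45, 0.97.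

C4-C9 joins a ring carbon next to the ester-bearing carbon to the aldehyde carbon, and C8-O5 joins the other end of the diene to the carbonyl oxygen; at the transition state C4-C9, which forms, has gone through 51% of its change in bond order, the most among the bonds that form or break, and C8-O5, which forms, through 31%, the least. A synchronicity of 1 would mean that the bonds that form or break (C4-C9 and C8-O5) have all gone through the same share of their change in bond order at the transition state; it is 0.76, and the bonds that only change their order are not counted in it.

Atom by atom, the IAO charge, at B3LYP-D3(BJ)/def2-SVP, in e at the reactant end of the path, the transition state, the product end: C4 -0.12, -0.13, -0.12; C6 -0.06, 0.00, -0.05; C3 -0.15, -0.13, -0.11; C8 -0.13, 0.00, 0.08; C9 0.22, 0.10, 0.04; O5 -0.33, -0.45, -0.40.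

O5 and C9 are the two atoms of the aldehyde's carbonyl group, and C9 also carries the trifluoromethyl group; among the labelled atoms O5 and C9 have become more negative on the way to the transition state, by 0.12 e and 0.12 e, more than any other. C8 is the ring carbon that stands between the methylene group and C3, at the end of the diene away from the ester group; among the labelled atoms C8 has become more positive by 0.13 e on the way to the transition state, more than any other. The Wiberg orders of an atom's own changing bonds, summed at the reactant end of the path, then at the transition state, then at the product end: O5 (C8-O5 and C9-O5): 1.96, 1.73, 1.87, with its lowest value at the transition state; C9 (C4-C9 and C9-O5): 1.97, 1.94, 1.92, with less than 0.10 between the three; C8 (C8-O5 and C3-C8): 1.82, 1.73, 1.91, with a value at the transition state that is neither its lowest nor its highest by as much as 0.10.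

For the endo transition state, in which the reacting atoms form a ring of six atoms, the computed energy corresponds to a barrier of 12.2 kcal/mol in electronic energy above the separated molecules at ωB97M-V/def2-TZVP//B3LYP-D3(BJ)/def2-SVP in the gas phase.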